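`[NH:2]([C:5]([CH2:1]C(C)(C)C)=[O:4])[c:6]1ccc(C(=O)Nc2nccs2)nc1`

Start with the amide link, the bond C5-N2, which ties the carbonyl carbon C5 to the nitrogen N2: `[NH:2]([C:5]([CH2:1]C(C)(C)C)=[O:4])[c:6]1ccc(C(=O)Nc2nccs2)nc1`. What happens here is a turn around the bond from carbon to nitrogen of an N-aryl amide. On the carbon side sit the oxygen O4 and the methylene carbon C1, and C1 carries a tert-butyl group. On the nitrogen side sit the hydrogen H2 and the ring carbon C6, part of a pyridine ring. Across that ring from C6 hangs a second amide, and its nitrogen carries a thiazole ring. The neural network potential OrbMol v2 produced both geometries and energies.

Note to self: hold C5, O4 and C1 still as the frame, and watch the two atoms on N2 swing around the axis. Use O4 as the landmark. Before the turn C6 stands on the side of O4, and after the turn H2 does.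

The drawing leaves several things open. How far does the axis stretch on the way up? Does the nitrogen keep its shape at the top of the climb, or does it fold? Which way do H2 and C6 lean up there? Does the pyridine ring simply ride along, or does its own bond to the nitrogen move too? What happens to the other two bonds at C5? And what does the whole turn cost?

Now the geometry, starting with the axis itself. C5-N2 is 1.38 Å before the turn, 1.46 Å at the saddle point and 1.38 Å after the turn. The total of the bond angles around N2 is 360° before the turn, about 340° in the transition structure and 359° after the turn. Two torsions track the swing, one for each atom on N2. The torsion O4-C5-N2-H2 runs from about 180° through 70° at the saddle point to about 10°, and the torsion O4-C5-N2-C6 moves from about 0° before the turn to -63° in the transition structure and to about 175° after the turn. At the transition state C6 and H2 straddle the carbonyl plane and lean toward O4. N2-C6 turns as well on the way. Back on the carbon side, at the transition state C5-C1 measures 1.50 Å; it is 1.52 Å before the turn and 1.51 Å after the turn. C5-O4 is 1.20 Å in the transition structure, against 1.21 Å before the turn and 1.21 Å after the turn.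

The potential aims to copy ωB97M-V with def2-TZVPD. On to the energies, the last item in these notes. Energies are gas-phase electronic energy, counted from the starting form. The climb from the start meets a 14.9 kcal/mol barrier. The barrier rests on one initial conformer. The step ends 4.1 kcal/mol above its start. From that end form the molecule faces a barrier of 10.8 kcal/mol for the way back. One limit to keep in mind for the notes on this path follows here. Only one of the two ways over the top was computed.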